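The reacting atoms of `Clc1cccc(/[N:6]=[CH:1]/[O:2][c:9]2ccccc2)c1>>Clc1cccc([N:6]([CH:1]=[O:2])[c:9]2ccccc2)c1` stand in a chain in the reactant: N6, C1, O2, C9. N6 carries a benzene ring with a chlorine atom meta to the carbon bonded to nitrogen, and it has a double bond to C1. C1 bears one hydrogen and has a single bond to O2. O2 has its second bond to C9, a carbon of an unsubstituted phenyl ring. As drawn, from left to right, this step is a Chapman rearrangement. The reactant is an imidate of formic acid with an aryl group on each heteroatom, and it carries no formal charge. C9 is the ring carbon bonded to oxygen, and its two ring neighbours each bear a hydrogen. The two ring positions next to the carbon bonded to N6 also bear hydrogen, one of them lying between that carbon and the carbon bonded to chlorine. Four bonds change in this step. C9-O2 breaks, which detaches the phenyl ring from O2. C9-N6 forms, which places that same ring on N6, and N6 bears three single bonds in the product: to C1, to C9 and to the chlorinated ring. O2-C1 rises to a double bond and C1-N6 drops to a single bond, which leaves C1 and its hydrogen as a formyl group on N6. The product is a formamide and an isomer of the reactant, and the chlorinated ring is untouched in the step.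

Barriers from the reactant at its lowest located minimum, in electronic energy, in the gas phase, on geometries optimised at B3LYP-D3(BJ)/def2-SVP. The barrier of this step: 44.9 kcal/mol at B3LYP-D3(BJ)/def2-SVP; 43.1 kcal/mol at B3LYP-D3(BJ)/def2-TZVP; the move, -1.8 kcal/mol. Its class, 117 steps computed alike, has a median of -0.5 kcal/mol for that change, with eight of ten from -1.8 kcal/mol to +0.1 kcal/mol: this step lies at the lower edge of that span. A small median move, -0.5 kcal/mol: what counts on a next step of this class computed alike is the allowance, 1.3 kcal/mol around the barrier at B3LYP-D3(BJ)/def2-SVP with the median added: it held in eight of ten or more of these steps. For this step too the sum came within the allowance: 44.4 kcal/mol, 1.3 kcal/mol from its barrier at B3LYP-D3(BJ)/def2-TZVP; with nothing added the two barriers lie 1.8 kcal/mol apart; this step is itself among the 117 steps counted.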